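The forecaster thought at once of the bridge in this drawing: `COC(=O)[C@@]1(F)C[C@H:2]2[C:3](=O)[O:1][C@@H:4]1[CH:6]=[CH:5]2>>O=[C:3]=[O:1].COC(=O)[C@@]1(F)C[CH:2]=[CH:5][CH:6]=[CH:4]1`. As drawn, from left to right, this step is a retro-Diels-Alder loss of carbon dioxide from the bicyclic adduct of a 2-pyrone and an alkene.

I read the drawing before anything else. The reactant has a six-membered carbon ring. C2 and C4 are its bridgeheads. C3 and O1 form the bridge between them, with C3 on C2 and O1 on C4. C3 carries a carbonyl oxygen. C5 and C6 form the one alkene of the ring. The ring carbon next to C4 bears the fluorine and the ester group. The product side has carbon dioxide and a ring with two alkenes. So C2-C3 breaks and C4-O1 breaks. C2-C5 rises to a double bond, and so does C6-C4. C5-C6 drops to a single bond. O1-C3 rises to a double bond. I commit to that map.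

Now the forecast. The forecaster reasoned that C2-C3 and C4-O1 would break in one concerted move. It pictured both bonds stretched at the transition state but not yet gone. It thought the carbon-oxygen bond would be weaker than the carbon-carbon bond. It argued that the fluorine and the ester group would pull on C4 and ready C4-O1 to give way, but that is probably mistaken, since drawing electrons from C4 tends to make it harder for O1 to leave. It concluded that C4-O1 should be the longer of the two, and that C2-C3 should trail it. It assumed that breaking two sigma bonds in a neutral framework would cost energy. It expected the stability of carbon dioxide to take a little off the barrier. It judged that the transition state should be central.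

I turn to the calculation now, one bond at a time. I start with C2-C3. The optimised structures place C2-C3 at 1.53 Å at the reactant end of the path, and then C2-C3 at 1.77 Å at the transition state. The forecast of 2.10 Å for C2-C3 was 0.33 Å too long.

Now the carbon-oxygen bond. The same two points give C4-O1 at 1.44 Å at the reactant end of the path and C4-O1 at 2.17 Å at the transition state. The forecast of 2.25 Å for C4-O1 was 0.08 Å too long, which counts as a hit.

How far has each bond come? Charges are IAO charges and bond orders are Wiberg bond orders in the IAO basis. The two breaking bonds show a C2-C3 bond order of 0.61 at the transition state and a C4-O1 bond order of 0.27. C2-C3 stands at 36% of its change in bond order, and C4-O1 stands at 70% of its change in bond order. On average the two breaking bonds stand at 53% of their change in bond order. The blind forecast that the transition state would be central holds: this is a central transition state.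

Three other bonds carry a C2-C5 bond order of 1.26 at the transition state, a C6-C4 bond order of 1.45 and an O1-C3 bond order of 1.47. The fourth has a C5-C6 bond order of 1.44.

Now the sequence. At the transition state, C4-O1 is further along than C2-C3. The path runs in one stage.

That settles the structure, and I move to the energies. The level is B3LYP-D3(BJ)/def2-SVP in the gas phase, the energies are given in electronic energy and a barrier is counted from the minimum at the reactant end of the path, unless something else is named. The step as a whole carries a -10.7 kcal/mol reaction energy at B3LYP-D3(BJ)/def2-SVP in the gas phase, in electronic energy, between the minima at the two ends of the path. The climb comes out as a barrier of 31.9 kcal/mol at B3LYP-D3(BJ)/def2-SVP in the gas phase, in electronic energy, above the minimum at the reactant end of the path. The blind forecast of 29.0 kcal/mol for the barrier in electronic energy above the minimum at the reactant end of the path at B3LYP-D3(BJ)/def2-SVP in the gas phase was 2.9 kcal/mol too low.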